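In `C[C:3](C)([O:2]O)[C@H:9](O)[CH3:5]`, C3 bears two methyl groups and a hydroperoxy group bound through O2, and the neighbouring carbon C9 bears a hydroxyl group, a hydrogen and the methyl carbon C5. O2 is joined to a further oxygen that carries a hydrogen, and C5 carries three hydrogens. In `C[C:3](C)([CH3:5])[C@@H:9](O)[O:2]O`, C3 bears three methyl groups, C5 among them, while C9 bears the hydroxyl group, the hydrogen and the hydroperoxy group, now bound through O2. The methyl group and the hydroperoxy group have thus exchanged places between the two neighbouring carbons. C3-C5 forms, C9-O2 forms, C9-C5 breaks and C3-O2 breaks. The reacting atoms C3, C9, C5 and O2 form a ring of four atoms at the transition state.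

The level is B3LYP-D3(BJ)/def2-SVP in the gas phase and the energies are given in electronic energy, unless something else is named; a barrier is counted from the minimum at the reactant end of the path. The bond orders are of Wiberg's kind, in the IAO basis. The two bonds that break, C9-C5 and C3-O2, are the ones to look at along the climb. In the calculation, at 24% of the stretch of the path in which the bonds change the electronic energy at B3LYP-D3(BJ)/def2-SVP in the gas phase is 60.8 kcal/mol above the minimum at the reactant end of the path, with C3-C5 at 2.37 Å (bond order 0.04), C9-O2 at 2.36 Å (0.02), C9-C5 at 1.85 Å (0.83), C3-O2 at 2.02 Å (0.59). C3-C5 and C9-O2 are the two new bonds.

Where does the transition state lie? The transition state comes at 51% of the stretch of the path in which the bonds change. At the saddle point the bonds to look at are C9-C5 and C3-O2, which break, and C3-C5 and C9-O2, which form: at 51% of the stretch of the path in which the bonds change the electronic energy at B3LYP-D3(BJ)/def2-SVP in the gas phase is 92.6 kcal/mol above the minimum at the reactant end of the path, with C3-C5 at 2.20 Å (bond order 0.32), C9-O2 at 2.14 Å (0.20), C9-C5 at 2.16 Å (0.34), C3-O2 at 2.23 Å (0.20). At 51% of that stretch the path is not yet at its end: the energy there lies 94.7 kcal/mol above the minimum at the product end of the path. The calculation gives a reaction energy of -2.1 kcal/mol in electronic energy between the minima at the two ends of the path at B3LYP-D3(BJ)/def2-SVP in the gas phase.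

How high is the barrier? The path carries a barrier in electronic energy above the minimum at the reactant end of the path at B3LYP-D3(BJ)/def2-SVP in the gas phase that comes to 92.6 kcal/mol. Beside it stands a barrier in electronic energy above the minimum at the reactant end of the path at ωB97M-V/def2-TZVP//B3LYP-D3(BJ)/def2-SVP in the gas phase that comes to 99.2 kcal/mol.

How do the bonds stand against one another at the transition state? C3-O2 is further along than C9-O2 at the transition state, and at the transition state, C9-C5 is further along than C3-C5. How far have the four bonds come there? The four forming and breaking bonds have made 49% of their change in bond order at the transition state, on average: by that measure (under 40% early, over 60% late) it is central; where it lies on the way, in per cent of the stretch, is another measure.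

Do the four bonds change together or one after the other? Along the path C3-C5 lags behind C3-O2, and along the path C9-O2 lags behind C9-C5. Along the path C3-O2 changes before C9-O2. The path has a single stage.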